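`CC(=O)[N-:6]/[N+:7](C)=[N:4]/C.C[C:1]#[C:9]CC#N`

Bonds to make are N4-C1 and N6-C9, and none is marked to break outright in the drawing: `CC(=O)[N-:6]/[N+:7](C)=[N:4]/C.C[C:1]#[C:9]CC#N>>CC(=O)[N:6]1[N:7](C)[N:4](C)[C:1](C)=[C:9]1CC#N`. The step drawn here, read from left to right, is a 1,3-dipolar cycloaddition of an azimine to an alkyne. The left side has two molecules. One is an open chain of three nitrogens, N6, N7 and N4, with a formal minus on N6 and a formal plus on N7. N6 carries an acetyl group, while N7 and N4 carry one methyl group each. The other molecule is a nitrile with a carbon-carbon triple bond between C1 and C9; C1 bears a methyl group and C9 bears a cyanomethyl group. The right side has one neutral molecule, built on a ring of five atoms: three nitrogens in a row and two carbons. N4-C1 joins the methyl-bearing alkyne carbon to the methyl-bearing end of the chain. N6-C9 joins the cyanomethyl-bearing carbon to the acetyl-bearing end. N4-N7 drops to a single bond from the double bond of the azimine. C1-C9 is a triple bond on the left and a double bond in the ring. The formal charges on N6 and N7 are absent from the product as drawn.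

Each reaction energy is the difference between the separate, relaxed molecules of the two sides: what the product side has, less what the reactant side has; throughout this class two molecules become one; the level is B3LYP-D3(BJ)/def2-SVP in the gas phase, for geometries and harmonic frequencies too; 298.15 K, every species an ideal gas at 1 atm. The electronic reaction energy of this step, -68.8 kcal/mol, becomes -49.6 kcal/mol in free energy: the correction amounts to +19.2 kcal/mol. The entropy term alone comes to +16.2 kcal/mol: the product is one molecule where two moved and turned freely, and that motion is now vibration; the rest of the correction, +3.0 kcal/mol, is zero-point energy and thermal enthalpy. Whatever the class, over 22,021 computed steps in which two molecules become one, the largest with 28 non-hydrogen atoms, around a median of +18.1 kcal/mol, four in five of the corrections lie from +16.1 kcal/mol to +19.7 kcal/mol; for a similar step of a class not counted here: add 18.1 kcal/mol to its electronic reaction energy; margin 2.0 kcal/mol. That count is mostly of cycloadditions, though, and a whole class of any kind can lie outside its margin, often at about 15 kcal/mol. Counting this class alone, 413 steps give a median correction of +17.3 kcal/mol, four in five between +15.5 kcal/mol and +18.9 kcal/mol; this step's own correction lies over that range. For a further step of the class: add 17.3 kcal/mol to its electronic reaction energy to obtain the one in free energy; margin 1.8 kcal/mol (how far that range reaches from its median); the margins told here describe the correction's spread, not the reaction energy's accuracy. This step by the coarser rule: -50.7 kcal/mol, against -49.6 kcal/mol from the calculation, a gap of 1.1 kcal/mol, inside that rule's margin of 2.0 kcal/mol. By the class's median, -68.8 kcal/mol plus 17.3 kcal/mol, the estimate for this step is -51.5 kcal/mol: a gap of 1.9 kcal/mol to the computed -49.6 kcal/mol, outside the class's margin of 1.8 kcal/mol; here the coarser rule comes nearer.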